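`CCO[C:3]1=[CH:5][C@@:9](C)([C:1](=O)OC)[CH:6]=[CH:7]1`

Notes to self on the ester carbon shift. In the reactant, C9 is a quaternary ring carbon: it carries a methyl group and the ester carbon C1, and it is bonded to C5 and C6. C5 and C6 each carry one hydrogen. The ethoxy group is on C3, which is bonded to C5 and C7.

The reaction as drawn: `CCO[C:3]1=[CH:5][C@@:9](C)([C:1](=O)OC)[CH:6]=[CH:7]1>>CCO[C:3]1=[CH:7][C@H:6]([C:1](=O)OC)[C:9](C)=[CH:5]1`.

As drawn, from left to right, this step is a [1,5]-sigmatropic shift of an acyl group around a cyclopentadiene ring.

C1-C9 breaks and C1-C6 forms. C3-C5 drops to a single bond, C6-C7 drops to a single bond, C9-C5 rises to a double bond and C7-C3 rises to a double bond. In the drawn product, C6 carries the ester carbon and its hydrogen, and C9 keeps the methyl group.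

The forecaster reasoned that C1 would leave C9 at one end of a pentadienyl chain and arrive at C6 at the other end. It reasoned that C9 and C6 would be close enough to keep the migration distance short. From the structures one would expect a single concerted event with one transition state, where C1 would bridge C9 and C6. The bonds C1-C9 and C1-C6 should then change in concert along a single-stage path. The transition state should lie roughly midway. The forecaster expected the ester carbonyl to lower the barrier by accepting electron density from the ring. It expected the ethoxy group on C3 to stabilise the transition state further. It expected the quaternary centre to make C1-C9 weak. It judged the migration of a plain alkyl group to be demanding.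

Now the path. For everything below, energies are given in electronic energy at B3LYP-D3(BJ)/def2-SVP in the gas phase, unless something else is named, and a barrier is counted from the minimum at the reactant end of the path. Also, bond orders are Wiberg bond orders in the IAO basis.

The atoms to watch are C1, C9 and C6. 3% into the stretch of the path in which the bonds change, the electronic energy at B3LYP-D3(BJ)/def2-SVP in the gas phase stands at 6.2 kcal/mol above the minimum at the reactant end of the path; C1-C6 is 2.25 Å long (bond order 0.06), C1-C9 is 1.57 Å long (0.86).

Where does the transition state lie? The transition state comes at 52% of the stretch of the path in which the bonds change. The blind forecast that the transition state would be central holds: the two forming and breaking bonds have made 48% of their change in bond order at the transition state, on average: by that measure (under 40% early, over 60% late) it is central; where it lies on the way, in per cent of the stretch, is another measure.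

The climb to that transition state comes out as a barrier of 28.5 kcal/mol in electronic energy above the minimum at the reactant end of the path at ωB97M-V/def2-TZVP//B3LYP-D3(BJ)/def2-SVP in the gas phase. Along the path itself, the calculation has a barrier of 25.6 kcal/mol in electronic energy above the minimum at the reactant end of the path at B3LYP-D3(BJ)/def2-SVP in the gas phase. The blind forecast of 29.0 kcal/mol for the barrier in electronic energy above the minimum at the reactant end of the path at B3LYP-D3(BJ)/def2-SVP in the gas phase lies 3.4 kcal/mol over the calculated value.

Do C1-C9 and C1-C6 change together? C1-C9 reaches half of its change at 50% of the stretch of the path in which the bonds change, and C1-C6 reaches half of its change at 56% of that stretch. The blind forecast that the two bonds would change together along the path comes close, with the numbers leaning only slightly against it: they put C1-C9 a little ahead of C1-C6, though not by enough on every measure for a firm call.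

On the shape of the path: the forecast that the path would run in one stage holds: along the path the bonds change in one stage.

Back to C1, C6 and C9. 97% into the stretch of the path in which the bonds change, the electronic energy at B3LYP-D3(BJ)/def2-SVP in the gas phase stands at 2.6 kcal/mol above the minimum at the reactant end of the path; C1-C6 is 1.56 Å long (bond order 0.88), C1-C9 is 2.25 Å long (0.06). At 97% of that stretch the path is not yet at its end: the energy there lies 9.8 kcal/mol above the minimum at the product end of the path. The calculation finds a -7.2 kcal/mol reaction energy in electronic energy between the minima at the two ends of the path at B3LYP-D3(BJ)/def2-SVP in the gas phase.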